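`COC(OC)[C:6]1=[C:8](c2ccccc2)[O:9][C:4](=[O:7])[C:2]1=[O:3]`

Take two bonds, O9-C4 and C4-C2, and keep your eye on them in this drawing: `COC(OC)[C:6]1=[C:8](c2ccccc2)[O:9][C:4](=[O:7])[C:2]1=[O:3]>>COC(OC)[C:6]([C:8](c1ccccc1)=[O:9])=[C:2]=[O:3].[C-:4]#[O+:7]`. As drawn, from left to right, this step is a loss of carbon monoxide from a furan-2,3-dione to an alpha-oxoketene. What happens to those two bonds? Both break. And what is new on the product side? You find no new connection between atoms, because every pair bonded on the right is already bonded on the left; what you do find is a different set of double bonds.

What are you starting from? The reactant is a five-membered ring of four carbons and one oxygen. Walk round it and you meet C6, C8, O9, C4 and C2, with C2 bonded back to C6. C6 and C8 share the ring's carbon-carbon double bond. C6 carries a dimethoxymethyl group, and C8 carries a phenyl group. C4 has a double bond to O7 and single bonds to O9 and C2. C2 has a double bond to O3.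

What stands on the right? Two molecules. The small one is carbon monoxide, made of C4 and O7 alone, drawn with a triple bond, the negative formal charge on C4 and the positive one on O7. The large one is the alpha-oxoketene, an open chain. C2-C6 rises to a double bond, and C2, the ketene carbon, carries a double bond to O3 as well. C6-C8 drops to a single bond. O9-C8 rises to a double bond, which makes C8 a ketone carbon.

A reaction energy is the difference between the separate, relaxed molecules of the two sides; only the level of the energy changes: the geometries are those of B3LYP-D3(BJ)/def2-SVP; the comparison is of electronic energies in the gas phase. The reaction energy of this step is 24.3 kcal/mol at B3LYP-D3(BJ)/def2-SVP, 16.5 kcal/mol at B3LYP-D3(BJ)/def2-TZVP; the shift is -7.8 kcal/mol. For this class (350 counted steps), the shift has its median at -6.6 kcal/mol; -7.7 kcal/mol to -6.1 kcal/mol holds eight of ten; this step is among those counted and lies under that span. For a further step in this class, its reaction energy at B3LYP-D3(BJ)/def2-SVP less 6.6 kcal/mol stands for the one at B3LYP-D3(BJ)/def2-TZVP, give or take 1.1 kcal/mol (how far the span above reaches from its median); it is the shift's spread that the margin measures: how near either level comes to the true value is another matter. For this step the rule yields 24.3 kcal/mol less 6.6 kcal/mol, that is 17.7 kcal/mol; the value computed at B3LYP-D3(BJ)/def2-TZVP is 16.5 kcal/mol; the difference, 1.2 kcal/mol, is outside the margin.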